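In the step `C1(c2c(cccc2)O[C@@]([C:8]1=[CH2:4])(c1ccccc1)c1ccncc1)=O.C[CH:9]C>>[C@]1(c2ccccc2)([C:8](C(=O)c2ccccc2O1)[CH2:4][CH:9](C)C)c1ccncc1`, C4 is a methylene carbon with two hydrogens, double-bonded to the ring carbon C8. C8 sits between the ring carbonyl carbon and a ring carbon that bears the ring oxygen, a phenyl group and a pyridyl group. C9 is the radical carbon of the isopropyl radical and carries two methyl groups. As drawn, the step is an attack of a carbon radical on the unsubstituted end of an alkene that bears a carbonyl group. The bond C4-C9 forms, and C4-C8 becomes single. As drawn, the product has its unpaired electron on C8.

The forecaster reasoned that the isopropyl radical was nucleophilic and the alkene polarised by the aryl ketone. Polar effects should therefore favour the attack. The forecaster judged that C4 offered minimal hindrance since it carried only hydrogens. The quaternary centre next to C8 and the methyl groups of the radical should add only slight penalties. The forecaster thought that the new radical would be stabilised by the carbonyl group and by its tertiary position. The forecaster concluded that the step should be clearly exothermic, with an early transition state and a long forming bond. The forecaster also argued that partial loss of dispersion attraction between the two partners should add to the barrier.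

The optimised transition state has C4-C9 of length 2.37 Å in the transition structure and C4-C8 at 1.35 Å at the saddle. On either side of it, the geometry shows a C4-C8 length of 1.32 Å at the start of the path and C4-C8 at 1.49 Å at the end of the path. On the length of the new bond, the blind guess of 2.35 Å for C4-C9 at the saddle lay 0.02 Å too short.

How high is the climb? Gas-phase electronic energy is meant, counted from the complex of the two partners. A neural network potential named OrbMol v2 supplied both energies and geometries. The calculation yields a barrier that comes to 3.5 kcal/mol. The blind forecast of 6.0 kcal/mol for the barrier ended up 2.5 kcal/mol too high. The step as a whole has a reaction energy that comes to -27.2 kcal/mol between the two end minima. The barrier is counted from a single arrangement and conformer of the partners, and a lower one may exist. The potential was built to copy ωB97M-V in def2-TZVPD.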